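The reaction is `C=[C:4]([O:3]O)[CH:9]=[O:2]>>C=[C:4]1[O:2][C@H:9]1[O:3]O`. How high is the barrier of this step, and is its transition state early, central or late? The convention for the answer: the level is B3LYP-D3/TZVP in the gas phase and the energies are given in electronic energy, unless something else is named; a barrier is counted from the reactant as the data set optimised it on its own. The saddle point and the energies, at B3LYP-D3/TZVP, come from the RGD1 data set, which assigned the saddle point to this reaction with a trained classifier and reports no path followed from it at a DFT level; ours, on the data set's geometries, are the bond orders and charges, at B3LYP-D3(BJ)/def2-SVP.

Which bonds change? In the reactant, C4 carries a terminal methylene group, the hydroperoxy oxygen O3 and the formyl carbon C9, which is double-bonded to O2. In the product, O3 sits on C9, and O2 bridges C9 and C4 in a three-membered ring. So C9-O3 forms, C4-O2 forms and C4-O3 breaks. C9-O2 drops to a single bond. The oxygen-oxygen bond and the methylene double bond are drawn alike on both sides.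

What kind of transition state is this? The reacting atoms C4, O3, C9 and O2 form a ring of four atoms. The hydroperoxy group changes carbon while the formyl oxygen takes the place it leaves.

What would one expect for the height? The forecaster reasoned that the carbonyl double bond must be given up and that the conjugation of the reactant would be lost. It reasoned that the exocyclic methylene group should help a positive C4 somewhat, which is probably mistaken, since a positive C4 would be a vinyl-type cation that the methylene π bond cannot stabilise by conjugation. The forecaster judged the hydroperoxy group a poor migrating group, and it thought that nothing would be gained from the intact oxygen-oxygen bond. A barrier above ordinary pericyclic values was therefore expected.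

How high is it? The calculation gives a barrier in electronic energy at B3LYP-D3/TZVP in the gas phase (above the reactant as the data set optimised it on its own) that comes to 77.6 kcal/mol. On the barrier: the blind forecast of 45.0 kcal/mol for the barrier in electronic energy at B3LYP-D3/TZVP in the gas phase (above the reactant as the data set optimised it on its own) was 32.6 kcal/mol too low.

What does the product side cost? The calculation gives a 28.4 kcal/mol reaction energy in electronic energy at B3LYP-D3/TZVP in the gas phase (between the molecules of the two sides, each as the data set optimised it on its own). For the way back it gives a reverse barrier of 49.3 kcal/mol in electronic energy at B3LYP-D3/TZVP in the gas phase (above the product as the data set optimised it on its own).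

What would one expect for the two forming distances? The forecaster reasoned that O2 should be kept close to C4 by the skeleton, so that this closure should be moderately advanced. It pictured O3 as a bridging atom, and it expected the contact to its new carbon to be the longer of the two.

Where do the atoms stand at the saddle point? The calculation shows C9-O3 at 1.59 Å and C4-O2 at 2.21 Å and C4-O3 at 2.19 Å at the transition state. On the migrating oxygen: the forecast of 2.05 Å for C9-O3 was 0.46 Å too long. On the ring closure: the forecast of 1.85 Å for C4-O2 was 0.36 Å too short. For the two oxygens around C4, C4-O2 at the transition state, 2.21 Å, and C4-O3, 2.19 Å, are about the same.

How far has each bond changed? For what follows, charges are IAO charges and bond orders are Wiberg bond orders in the IAO basis, at B3LYP-D3(BJ)/def2-SVP on the data set's geometries. The calculation gives C9-O3 with a bond order of 0.64 at the transition state, C4-O2 with a bond order of 0.30 and C4-O3 with a bond order of 0.28. The former carbonyl bond appears as C9-O2 with a bond order of 1.31. In shares of the change, C9-O3 has made 66% of its change in bond order, and C4-O2 has made 23% of its change in bond order. For the breaking bond, C4-O3 has made 74% of its change in bond order. On the two forming bonds: at the transition state, C4-O2 is less advanced than C9-O3.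

Where does the charge sit? The calculation puts -0.54 e on O2 at the transition state and 0.23 e on C4.

Where does the transition state lie between the two sides? The calculation finds that on average the three forming and breaking bonds stand at 55% of their change in bond order, and the transition state is central.

Answer: a barrier of 77.6 kcal/mol in electronic energy at B3LYP-D3/TZVP in the gas phase (above the reactant as the data set optimised it on its own); a central transition state.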